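I start with the drawings. One partner is `COC(=O)[CH:3]=[N+:1]=[N-:2]`. C3 carries a hydrogen and the methyl ester group, and it is double-bonded to N1. N1 has the formal positive charge, and the terminal N2 has the negative one. The other partner is `CN(C)[CH:8]=[CH2:6]`. C8 bears the dimethylamino group. C6 is a plain methylene end.

Now the product, `COC(=O)[C@H:3]1[N:1]=[N:2][C@@H:8](N(C)C)[CH2:6]1`. It holds a five-membered ring made of C3, N1, N2, C8 and C6. I go round it. C3-C6 forms. N2-C8 forms. C3-N1 drops to a single bond. C6-C8 drops to a single bond. N1 and N2 are drawn with a double bond on both sides, and the formal charges are gone. The ester stays on C3, the amino group stays on C8, and both of these carbons are stereocentres in the product.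

At the transition state the reacting atoms form a ring of five atoms, and the ester carbonyl group is s-cis to the reacting C3-N1 double bond.

What is open? Does the path pass through an intermediate? Where on the path does the transition state lie? How high is it? How long are the two new bonds there, and where do they stand at the product end?

I settle my terms. Throughout, by bond order is meant the Wiberg bond order in the IAO basis, by charge the IAO charge. For the heights, energies are given in electronic energy at B3LYP-D3(BJ)/def2-SVP in the gas phase, unless something else is named, and a barrier is counted from the complex of the two partners.

The question of an intermediate comes up now. In the calculation, the path runs in one stage. Good, I have a single saddle point to find.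

I walk from the reactant end and stop at the top. There I look at the distances between C3 and C6 and between N2 and C8, and at their bond orders. The computed path says that at 36% of the stretch of the path in which the bonds change the electronic energy at B3LYP-D3(BJ)/def2-SVP in the gas phase is 24.4 kcal/mol above the complex of the two partners, with C3-C6 at 2.12 Å (bond order 0.42), N2-C8 at 2.34 Å (0.29). As for its character, judged by how far the bond changes have come, the transition state is early.

That settles where. Now the height itself. The path's own level yields a barrier in electronic energy above the complex of the two partners at B3LYP-D3(BJ)/def2-SVP in the gas phase that comes to 24.4 kcal/mol. On the same geometry, a second level returns a barrier in electronic energy above the complex of the two partners at ωB97M-V/def2-TZVP//B3LYP-D3(BJ)/def2-SVP in the gas phase that comes to 28.3 kcal/mol.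

I also want a marker for each new bond on its own. For the carbon-carbon contact, C3-C6 is half changed at 40% of the stretch of the path in which the bonds change. For the nitrogen-carbon contact, N2-C8 is half changed at 52% of that stretch.

Now I move on to the product end. The things to look at are the same two distances, the same two bond orders, and the energy against the complex. Close to the finish, at 99% of the stretch of the path in which the bonds change the electronic energy at B3LYP-D3(BJ)/def2-SVP in the gas phase is 8.4 kcal/mol below the complex of the two partners, with C3-C6 at 1.55 Å (bond order 0.97), N2-C8 at 1.62 Å (0.85).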